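The bonds to be made and broken stand in the drawing `c1csc([C:3]#[N+:9][O-:7])c1.CC[C:8](C)=[CH2:1]>>CC[C@@:8]1(C)[O:7][N:9]=[C:3](c2cccs2)[CH2:1]1`: C3-C1 and O7-C8 form, and none breaks. As drawn, from left to right, this step is a 1,3-dipolar cycloaddition of a nitrile oxide to an alkene. Partner A is `[O-:7][N+:9]#[C:3]c1cccs1`, which bears C3, O7 and N9, and partner B is `[CH2:1]=[C:8](C)CC`, which bears C1 and C8.

C3 carries the thiophene ring, and N9 lies between C3 and O7 in a chain of three atoms. In partner B, C1 is a methylene end, and C8 carries a methyl and an ethyl group. The carbon end of the chain thus meets the methylene end, and the oxygen end meets the carbon with the two alkyl groups. The new ring runs C3, N9, O7, C8, C1 and back to C3, five atoms in all. As drawn, C1-C8 drops to a single bond and C3-N9 drops to a double bond.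

How far apart do the two pairs of atoms stand at the saddle point, and where does that point lie between the two ends of the path? The optimised transition state, with a single imaginary frequency of 389i cm-1, holds the reacting atoms in a ring of five atoms and has 2.23 Å for C3-C1 and 2.43 Å for O7-C8 at the transition state. The product has C3-C1 at 1.51 Å at the product end of the path and O7-C8 at 1.47 Å.

The bond orders are of Wiberg's kind, in the IAO basis and the charges are IAO charges, at B3LYP-D3(BJ)/def2-SVP. How far has each new bond come at the saddle point? The bond order of C3-C1 at the transition state, 0.28, is larger than that of O7-C8, 0.17. In terms of progress, C3-C1 has covered 28% of the way to its product bond order at the transition state, and O7-C8 has covered 19% of the way to its product bond order. On average the two forming bonds stand at 24% of their change in bond order, and this is an early transition state. Of the bonds already present in the partners, the calculation has C3-N9 with a bond order of 2.04 at the transition state, C1-C8 with a bond order of 1.64 and O7-N9 with a bond order of 1.41. The path runs in one stage.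

Which partner gives electrons at this point? Partner B has given up 0.07 e of charge at the transition state, and partner A has taken up 0.07 e of charge at the transition state.

What does it cost to bend each partner into shape, and what comes back from their contact? The setting, unless another is named: electronic energy, ωB97M-V/def2-TZVP//B3LYP-D3(BJ)/def2-SVP, the gas phase, with a barrier measured from the complex of the two partners. In the calculation, the electronic distortion energy of partner B at B3LYP-D3(BJ)/def2-SVP in the gas phase, 4.5 kcal/mol, is smaller than that of partner A, 17.7 kcal/mol. Set against the interaction of the two, the 17.7 kcal/mol of electronic energy to distort partner A, the 4.5 kcal/mol of electronic energy to distort partner B and the electronic interaction energy of -13.9 kcal/mol between them add up to the barrier of 8.3 kcal/mol in electronic energy above the separated molecules at B3LYP-D3(BJ)/def2-SVP in the gas phase.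

How high is the step when counted from the complex itself? The calculation gives a barrier that comes to 17.0 kcal/mol above the complex of the two partners, in electronic energy at ωB97M-V/def2-TZVP//B3LYP-D3(BJ)/def2-SVP in the gas phase.

And where does the step end? The path closes with a reaction energy of -49.5 kcal/mol between the minima at the two ends of the path, in electronic energy at ωB97M-V/def2-TZVP//B3LYP-D3(BJ)/def2-SVP in the gas phase.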